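`c1ccc([N+:3](=[CH2:4])[O-:9])cc1.C[C:5]#[C:1]c1ccoc1>>C[C:5]1=[C:1](c2ccoc2)[CH2:4][N:3](c2ccccc2)[O:9]1`

`c1ccc([N+:3](=[CH2:4])[O-:9])cc1.C[C:5]#[C:1]c1ccco1>>C[C:5]1=[C:1](c2ccco2)[CH2:4][N:3](c2ccccc2)[O:9]1`

Taken from left to right as drawn, each of the two reactions is a 1,3-dipolar cycloaddition of a nitrone to an alkyne.

Both members start from the same nitrone: a phenyl group on N3, O9 bonded to N3, and a methylene end, C4, double-bonded to N3, with a positive formal charge on N3 and a negative one on O9. Its partner in each member is an alkyne with the triple bond C1-C5, a methyl group on C5 and a furan ring on C1.

The right-hand side of each member is a single molecule built around a five-membered ring of O9, C5, C1, C4 and N3. That ring has two bonds that the left-hand side lacks: C4-C1 and O9-C5. C4-N3 drops to a single bond, and C1-C5 drops to a double bond inside the ring. Every pair of atoms bonded on the left-hand side is still bonded on the right-hand side, and the formal charges on N3 and O9 are gone.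

The one group that differs is the furan ring on C1. In the 3-furyl member it is joined to C1 through a carbon one atom removed from the furan oxygen; in the 2-furyl member, through the carbon bonded directly to that oxygen. On the left-hand side the group sits on an alkyne carbon, and on the right-hand side on the ring carbon C1, bonded to C4 and double-bonded to C5. Each time it stands directly on an atom whose bonds change. The furan oxygen stands two bonds from C1 in the 2-furyl member and three bonds from C1 in the 3-furyl member.

At neither level is a structure relaxed again: reactants and products stand as optimised at B3LYP-D3(BJ)/def2-SVP; one definition serves both members: right-hand side less left-hand side, taken between the separate, relaxed molecules of the two sides; the four reaction energies are electronic energies, computed for the gas phase; lower means more negative or less positive, and a lower member is named only where the two differ by more than 1.0 kcal/mol.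

At M06-2X/def2-TZVP the reaction energy of the 3-furyl member is -50.9 kcal/mol and that of the 2-furyl member -54.0 kcal/mol; the difference comes to 3.1 kcal/mol, and the lower value belongs to the 2-furyl member.

At ωB97M-V/def2-TZVP, -53.3 kcal/mol is computed as the reaction energy of the 3-furyl member, -56.2 kcal/mol as that of the 2-furyl member; the two differ by 2.9 kcal/mol, with the 2-furyl member the lower.

Run the 2-furyl member's reaction forwards and the 3-furyl member's backwards, on paper: the energy of that exchange is the 2-furyl member's reaction energy less the 3-furyl member's.

On going from M06-2X/def2-TZVP to ωB97M-V/def2-TZVP the reaction energy of the 3-furyl member shifts by -2.4 kcal/mol, the one of the 2-furyl member by -2.2 kcal/mol; the difference was -3.1 kcal/mol and becomes -2.9 kcal/mol: a change of 0.2 kcal/mol.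

In this class, where 474 pairs of 451 reactions are counted, one reaction energy shifts by 2.8 kcal/mol and a pair's difference by 0.3 kcal/mol (median sizes); in eight pairs out of ten the difference changes by 0.6 kcal/mol at most; a lower member is named at M06-2X/def2-TZVP in 319 pairs; at ωB97M-V/def2-TZVP that member stays lower in 298, gives way in none, and the call is too close in 21; the pairs counted for the class include this pair.

If a further pair from the class is to be judged, the difference at M06-2X/def2-TZVP is kept as the estimate at ωB97M-V/def2-TZVP, with 0.6 kcal/mol either way covering eight cases out of ten; the lower member stays the lower in 298 of 319 pairs that can be ranked; a difference changes by 0.3 kcal/mol in the median, a reaction energy on its own shifts by 2.8 kcal/mol: at least twice as much; the accuracy of either level is not what these counts test.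

In this pair the difference changes by 0.2 kcal/mol, within the rule's 0.6 kcal/mol; the ranking is the same both times: the 2-furyl member lies lower at M06-2X/def2-TZVP and at ωB97M-V/def2-TZVP.

How often such an estimate holds was counted on some computed cases of the class; for further cases it may hold less often.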